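The reaction is `N#Cc1cccc([C@@H:2]2[CH:4]=[CH:9][O:1]2)c1>>N#Cc1cccc(/[CH:2]=[CH:4]/[CH:9]=[O:1])c1`. The step drawn here, read from left to right, is a four-electron ring opening of a 2H-oxete. C2 carries a hydrogen and a benzene ring, and this benzene ring bears a cyano group meta to C2. Bonded also to O1 and C4, C2 is a stereocentre in the reactant. C4 and C9 each carry one hydrogen and no further substituent. The reactant has a four-membered ring of O1, C2, C4 and C9, with a double bond between C4 and C9 and a single bond between C9 and O1. In the step, O1-C2 breaks. O1-C9 rises to a double bond, and C9 with its hydrogen becomes the carbon of an aldehyde group. C2-C4 rises to a double bond, and C4-C9 drops to a single bond. The product is an open-chain unsaturated aldehyde, with the benzene ring on C2 and the aldehyde group on C4. Its C2-C4 double bond is drawn E, and C2 is no longer a stereocentre. Barriers are told in electronic energy, at B3LYP-D3(BJ)/def2-SVP; a solvent model enters by single points alone, on the geometries optimised in the gas phase; each barrier stands above the reactant at its lowest located minimum. For this step a barrier of 16.4 kcal/mol in a conductor-like polarizable continuum model of acetonitrile stands beside one of 16.7 kcal/mol in the SMD (solvation model based on density) continuum model of acetonitrile: the change of model shifts the barrier by +0.3 kcal/mol. Across the 318 steps counted in this class, the same change of model shifts the barrier by +0.3 kcal/mol in the median, and by +0.1 kcal/mol to +0.5 kcal/mol in eight of ten; this step, itself counted, lies within that span. Turning to a further step of this class, to get the barrier in the SMD model of acetonitrile, add 0.3 kcal/mol to the one in the conductor-like model of acetonitrile, plus or minus 0.2 kcal/mol (so far does the span reach from its median); no error of a continuum model is in that margin, only the spread of the shift; at 0.2 kcal/mol the margin is over half of the median's 0.3 kcal/mol: the rule says which way the barrier shifts rather than how far. For the step at hand, 16.4 kcal/mol plus 0.3 kcal/mol gives 16.7 kcal/mol, the very value computed in the SMD model of acetonitrile, to the tenth; with nothing added the gap would be 0.3 kcal/mol.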